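The reaction as drawn is `C[C:9](C)=[CH:6]/[C:4](O)=[N:2]\O>>C[C:9]1(C)[N:2](O)[C:4](O)=[CH:6]1`, with two methyl groups on C9 and one hydroxyl group each on C4 and N2. In this step, as in every member of its class, a carbon-nitrogen bond forms, a carbon-carbon single bond becomes a double bond, a carbon-carbon double bond becomes a single bond and a carbon-nitrogen double bond becomes a single bond; the members are steps that start from one molecule, all from a public data set and recomputed here. For the class it counts which bonds change and which of them share an atom, nothing else in the molecule; no member has more than 9 non-hydrogen atoms. The reactant is an open chain. C9 carries its two methyl groups and is double-bonded to C6, a carbon with one hydrogen. C6 is joined by a single bond to C4, which carries a hydroxyl group and is double-bonded to N2, and N2 carries the second hydroxyl group. The four reacting atoms therefore run in a row, C9, C6, C4, N2, with C9 and N2 at the two ends. C9 has three neighbours in the reactant and N2 has two. In the step C9-N2 forms and joins those two ends, C9-C6 drops to a single bond, C4-N2 drops to a single bond, and C4-C6 rises to a double bond. At the saddle point the reacting atoms form a ring of four atoms. The product is new in its four-membered ring, closed by C9-N2 and holding the double bond C4-C6. In it C9 has four neighbours, its two methyl groups among them, N2 has three, its hydroxyl group among them, and C4 bears its hydroxyl group on the ring double bond. Measured from the minimum at the reactant end of the path, the two barriers share one level, B3LYP-D3(BJ)/def2-SVP in the gas phase, which also gave geometries and harmonic frequencies; in this class one molecule passes through the saddle point. To the electronic barrier is added the change in zero-point energy, the energy that a molecule's vibrations keep even at absolute zero. With zero-point energy the barrier of this step reads 59.7 kcal/mol, in electronic energy 61.4 kcal/mol: they differ by the correction, -1.7 kcal/mol. Over 212 counted steps of the class: a median correction of -1.3 kcal/mol, -2.0 kcal/mol to -0.8 kcal/mol for four in five; this step's correction lies inside that range. To estimate a further step of this class, take 1.3 kcal/mol off its electronic barrier and expect to be within 0.7 kcal/mol, as for at least four in five counted steps. On this step the rule predicts 60.1 kcal/mol, the calculation finds 59.7 kcal/mol, 0.4 kcal/mol away, inside the margin.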